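Which transition state gives `[CH2:2]=[C:3](C)[O:1][CH2:6]/[CH:5]=[CH:4]/C(C)=O` the lower barrier for its rearrangement, the chair or the boat, and by how much?

The answer starts from the groups on the reacting atoms. C3 carries a methyl group and O1, and a double bond joins it to the bare methylene C2. O1 leads through the methylene C6 to C5, and a double bond joins C5 to C4. C4 carries the acetyl group and one hydrogen, and C5 carries one hydrogen. The six atoms C2, C3, O1, C6, C5 and C4 stand in one chain, and its two ends are C2 and C4.

Both paths change the same bonds. C2-C4 forms, and O1-C6 breaks. C3-O1 rises to a double bond, C6-C5 rises to a double bond, C2-C3 drops to a single bond and C5-C4 drops to a single bond. The paths go by the shape of the ring of six reacting atoms at the transition state: chair on one, boat on the other, with the acetyl carbonyl group s-cis to the C5-C4 double bond on both. The chair path is `CC(=O)/[CH:4]=[CH:5]/[CH2:6][O:1][C:3](C)=[CH2:2]>>CC(=O)[C@@H:4]([CH2:2][C:3](C)=[O:1])[CH:5]=[CH2:6]`, and the boat path is `CC(=O)/[CH:4]=[CH:5]/[CH2:6][O:1][C:3](C)=[CH2:2]>>CC(=O)[C@H:4]([CH2:2][C:3](C)=[O:1])[CH:5]=[CH2:6]`. Their products, `[CH2:6]=[CH:5][C@H:4]([CH2:2][C:3](C)=[O:1])C(C)=O` and `[CH2:6]=[CH:5][C@@H:4]([CH2:2][C:3](C)=[O:1])C(C)=O`, are drawn as mirror images, but each path gives both enantiomers.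

From the structures one would expect the shape of the ring to be the one thing that tells the paths apart. The forecaster reasoned that the bare methylene at C2 would put nothing in the way. The forecaster pictured the chair as staggered all round, with the acetyl group pseudo-equatorial and the partial bonds well aligned. The forecaster pictured the boat with eclipsed bonds, which it mistakenly placed along C3-C2 and C6-C5 rather than along C2-C4 and O1-C6, and it thought that the acetyl group would feel the other end of the chain more closely. The forecaster argued that nothing in this substrate would give the boat any relief. It judged that any small attraction involving the carbonyl group in the boat would be outweighed by the eclipsing. The forecaster expected that the chair path would have the clearly lower barrier, and it guessed a gap of the size usual for unconstrained open chains.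

The level is ωB97M-V/def2-TZVP//B3LYP-D3(BJ)/def2-SVP in the gas phase and the energies are given in electronic energy, unless something else is named; a barrier is counted from the reactant at its lowest located minimum. The order of the two barriers comes here: the blind forecast that the chair path would have the lower barrier holds: the barrier in electronic energy above the reactant at its lowest located minimum at ωB97M-V/def2-TZVP//B3LYP-D3(BJ)/def2-SVP in the gas phase on the boat path, 36.2 kcal/mol, is higher than that on the chair path, 33.2 kcal/mol. The blind forecast of 4.0 kcal/mol for the gap by which the chair path would lie below the other, both barriers taken in electronic energy above the reactant at its lowest located minimum at ωB97M-V/def2-TZVP//B3LYP-D3(BJ)/def2-SVP in the gas phase, came out 1.0 kcal/mol too large, which counts as a hit.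

In the direct comparison, the barrier in electronic energy above the reactant at its lowest located minimum at ωB97M-V/def2-TZVP//B3LYP-D3(BJ)/def2-SVP in the gas phase of the chair path lies 3.0 kcal/mol below that of the boat path, and the chair path is favoured over the boat path, of the paths computed.

Next come the bonds themselves at the two saddle points. By bond order is meant the Wiberg bond order in the IAO basis, by charge the IAO charge, at B3LYP-D3(BJ)/def2-SVP. Taking the two bonds that change their connection, O1-C6 is further along than C2-C4 at the chair transition state. For the same pair of bonds, at the boat transition state, O1-C6 is further along than C2-C4. As for where each saddle point lies between reactant and product, the transition state is central in both paths.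

Set side by side, the two paths are about the same in the share of its change in bond order that C2-C4 has made, the share of its change in bond order that O1-C6 has made, the charge on C2, the charge on O1, the charge on C6 and the charge on C4, all at the transition state.

The two products can be compared as well: the reaction energy in electronic energy between the separate, relaxed molecules of the two sides at ωB97M-V/def2-TZVP//B3LYP-D3(BJ)/def2-SVP in the gas phase on the boat path, -20.2 kcal/mol, and that on the chair path, -20.2 kcal/mol, are about the same.

A final comparison concerns the two barriers again: the barrier in electronic energy above the reactant at its lowest located minimum at B3LYP-D3(BJ)/def2-SVP in the gas phase on the chair path, 27.2 kcal/mol, is lower than that on the boat path, 29.2 kcal/mol.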